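`Cl[C:1]1=[CH:9]C[CH:2]=[CH:7]1.c1ccc([C:5](c2ccccc2)=[S:3])cc1`

You have two bonds to make in this step, C2-C5 and C9-S3, and the reaction as drawn is `Cl[C:1]1=[CH:9]C[CH:2]=[CH:7]1.c1ccc([C:5](c2ccccc2)=[S:3])cc1>>Cl[C:1]1=[CH:7][C@@H:2]2C[C@H:9]1[S:3][C:5]2(c1ccccc1)c1ccccc1`. As drawn, from left to right, this step is a hetero-Diels-Alder reaction of a diene with a thiocarbonyl compound. What are the two molecules? The diene `Cl[C:1]1=[CH:9]C[CH:2]=[CH:7]1` is a five-membered carbon ring with two double bonds, C1-C9 and C2-C7, joined to each other through the single bond C7-C1. A methylene group closes the ring between C2 and C9. Where is the chlorine? It sits on C1, an inner carbon of the diene, and C7, the other inner carbon, bears one hydrogen. The diene ends are C2 and C9, and each of them bears one hydrogen as well. The thiocarbonyl compound `[S:3]=[C:5](c1ccccc1)c1ccccc1` is thiobenzophenone: its carbon C5 bears two phenyl rings and a double bond to sulfur, S3. Now look at what happens to each bond. At one end of the diene, C2-C5 forms; at the other end, C9-S3 forms. C5-S3 drops to a single bond, C2-C7 drops to a single bond, and C1-C9 drops to a single bond, while C7-C1 rises to a double bond. What is new in `Cl[C:1]1=[CH:7][C@@H:2]2C[C@H:9]1[S:3][C:5]2(c1ccccc1)c1ccccc1`? You get a six-membered ring of C2, C7, C1, C9, S3 and C5, spanned by the methylene group, with C2 and C9 as bridgeheads. C5 now bears four single bonds: to sulfur, to C2 and to its two phenyl rings. Barriers from the separated molecules, in electronic energy, in the gas phase, on geometries optimised at B3LYP-D3(BJ)/def2-SVP. At B3LYP-D3(BJ)/def2-SVP this step's barrier is 3.0 kcal/mol, at B3LYP-D3(BJ)/def2-TZVP 7.3 kcal/mol: a move by +4.3 kcal/mol. In its class the 148 steps computed alike have a median move of +3.6 kcal/mol; eight of ten of those steps lie between +2.6 kcal/mol and +4.5 kcal/mol: this step lies inside that span. The barrier at B3LYP-D3(BJ)/def2-TZVP of a next step computed alike is estimated by its barrier at B3LYP-D3(BJ)/def2-SVP with the class's median added, give or take 1.0 kcal/mol: it held in eight of ten or more of these steps. If nothing is added, this step's barrier at B3LYP-D3(BJ)/def2-SVP is 4.3 kcal/mol off the one at B3LYP-D3(BJ)/def2-TZVP; once the median is added the distance is 0.7 kcal/mol (the sum: 6.6 kcal/mol): within the allowance. The 148 steps counted include this step.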